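`C[C:9]1=[C:8](C)[C@@H:4](C(F)(F)F)[C:1]1=O`

Note to self, start from the drawing. The reactant is a four-membered ring of C1, C4, C8 and C9. C1 carries the carbonyl oxygen, C4 carries the trifluoromethyl group and one hydrogen, and C8 and C9 each carry a methyl group, with the ring double bond between those two carbons. C1 is bonded to both C4 and C9, so the carbonyl carbon sits between the trifluoromethyl-bearing carbon and a methyl-bearing alkene carbon.

The step as drawn: `C[C:9]1=[C:8](C)[C@@H:4](C(F)(F)F)[C:1]1=O>>C[C:9](/[C:8](C)=[CH:4]/C(F)(F)F)=[C:1]=O`

The step drawn here, read from left to right, is an electrocyclic ring opening of a cyclobutenone to a vinylketene.

Reading the two sides against each other: C1-C4 breaks and the ring is gone. C1-C9 rises to a double bond, which makes the ketene unit with the oxygen on C1. C8-C4 rises to a double bond, and C9-C8 drops to a single bond. Every substituent stays on its own carbon.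

The structures of the reactant, the saddle point and the product were optimised at B3LYP-D3(BJ)/def2-SVP, and each other level here is a single point on those structures. Two things to pin down: how high is the saddle point at each level, and how far does each single-point barrier sit from the barrier at the geometry's own level?

What follows is electronic energy at B3LYP-D3(BJ)/def2-SVP in the gas phase wherever nothing else is named, with each barrier counted from the reactant at its lowest located minimum. On the geometry's own level, the step has a barrier in electronic energy above the reactant at its lowest located minimum at B3LYP-D3(BJ)/def2-SVP in the gas phase that comes to 26.3 kcal/mol. Keep the functional and exchange the basis set, and single points on those same geometries return a barrier in electronic energy above the reactant at its lowest located minimum at B3LYP-D3(BJ)/def2-TZVP//B3LYP-D3(BJ)/def2-SVP in the gas phase that comes to 24.3 kcal/mol. The other functional, on that same basis set, returns a barrier in electronic energy above the reactant at its lowest located minimum at ωB97X-D/def2-TZVP//B3LYP-D3(BJ)/def2-SVP in the gas phase that comes to 29.8 kcal/mol.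

Now the two ends of the step, taken in the same order of levels. The starting entry is a 3.9 kcal/mol reaction energy in electronic energy between the separate, relaxed molecules of the two sides at B3LYP-D3(BJ)/def2-SVP in the gas phase. Next on the list comes a 0.7 kcal/mol reaction energy in electronic energy between the separate, relaxed molecules of the two sides at B3LYP-D3(BJ)/def2-TZVP//B3LYP-D3(BJ)/def2-SVP in the gas phase. The last entry is a 6.0 kcal/mol reaction energy in electronic energy between the separate, relaxed molecules of the two sides at ωB97X-D/def2-TZVP//B3LYP-D3(BJ)/def2-SVP in the gas phase.

Back to the barrier, with each single point set against the geometry's own level. For the exchanged basis set, going from B3LYP-D3(BJ)/def2-SVP to B3LYP-D3(BJ)/def2-TZVP//B3LYP-D3(BJ)/def2-SVP, in electronic energy in the gas phase, lowers the barrier, counted from the reactant at its lowest located minimum, by 2.0 kcal/mol. For the other functional, going from B3LYP-D3(BJ)/def2-SVP to ωB97X-D/def2-TZVP//B3LYP-D3(BJ)/def2-SVP, in electronic energy in the gas phase, raises the barrier, counted from the reactant at its lowest located minimum, by 3.4 kcal/mol.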